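Take the reaction as drawn, and look at which groups sit on the reacting atoms: `[CH:3]#[N+:2][S-:9].COC(=O)[CH:5]=[CH2:1]>>COC(=O)[C@H:5]1[CH:3]=[N:2][S:9][CH2:1]1`. What do you see on the left? One partner is a chain of three atoms. C3 carries one hydrogen and a triple bond to N2, N2 carries a formal plus charge, and S9, at the other end of the chain, carries a formal minus charge. What sits on C3 besides that? Nothing: a hydrogen is its one substituent. The other partner is an alkene with two different ends. C1 is a bare methylene end, with two hydrogens. C5 carries one hydrogen and the methyl ester group: the carbonyl carbon is bonded straight to C5, and that carbon bears a carbonyl oxygen and a methoxy group.

Now read the right-hand side. Which atoms have been joined? C3 is bonded to C5, and S9 is bonded to C1. So the ester-bearing carbon meets the carbon end of the chain, and the methylene end meets sulfur. Walk round the ring of the product: C5, C3, N2, S9, C1 and back to C5. That is a ring of five atoms. And what has become of the multiple bonds? C3-N2 drops to a double bond, and C5-C1 drops to a single bond. You can count two new bonds, and none breaks as drawn. The formal charges are gone as well: the ring nitrogen and the ring sulfur are drawn neutral. How high is the pass between the two partners and this ring?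

Each number in a solvent rests on single points at the gas-phase geometries, in electronic energy at B3LYP-D3(BJ)/def2-SVP, and is set against the gas phase; the barrier is counted from the complex of the two partners; up to 0.5 kcal/mol counts as about the same. The calculation gives this step a barrier of 6.7 kcal/mol in the gas phase. The saddle point lies on the path that joins C3 to C5 and S9 to C1 in the same step. With the conductor-like model, acetonitrile raises the barrier by 1.1 kcal/mol; toluene raises it by 0.5 kcal/mol: the second counts as about the same as in the gas phase. With SMD, acetonitrile raises the barrier by 1.0 kcal/mol; toluene raises it by 0.5 kcal/mol: the second counts as about the same as in the gas phase. Which of the two continuum models is used, the conductor-like one or SMD, moves the barrier by no more than 0.5 kcal/mol for either solvent. The ester group on C5 stays intact through the step. The charges are IAO charges. The labelled atoms are C1, the methylene end, C5, the carbon with the ester group, C3 and N2, the carbon and nitrogen of the triple bond as drawn, and S9, the sulfur: C3-C5 forms, S9-C1 forms, C3-N2 drops to a double bond and C5-C1 drops to a single bond. At the transition state the labelled atoms bear about as much charge, signs aside, as at the reactant end of the path. Take 100 steps computed alike whose labelled atoms bear about as much charge, signs aside, at the transition state: acetonitrile in the conductor-like model lowers the barrier in 51 of them, leaves it about the same in 33 and raises it in 16; this step is among the 16 with the higher barrier; in SMD acetonitrile raises this step's barrier.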